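The bonds to track in `C[Si](C)(C)[C:6]1=[C:8](C(F)(F)F)[O:3][C:5](=[O:4])[C:2]1=O>>C[Si](C)(C)[C:6]([C:8](C(F)(F)F)=[O:3])=[C:2]=O.[C-:5]#[O+:4]` are O3-C5 and C5-C2: these two break, and no new bond forms as drawn. The rest of the bookkeeping is a change of order between atoms that stay joined: O3-C8, C5-O4, C2-C6 and C6-C8.

Left side: `C[Si](C)(C)C1=C(C(F)(F)F)OC(=O)C1=O` is a single five-membered ring of four carbons and one oxygen. With labels it is `C[Si](C)(C)[C:6]1=[C:8](C(F)(F)F)[O:3][C:5](=[O:4])[C:2]1=O`. Walking round it from the ring oxygen: O3 is bonded to C5 and to C8. C5 is a carbonyl carbon, double-bonded to O4 outside the ring. Next to it stands C2, a second carbonyl carbon with its own oxygen, which carries no label. C2 is bonded to C6, C6 is double-bonded to C8, and C8 is bonded back to O3. Two groups hang on the ring, one on each carbon of the ring double bond: the trimethylsilyl group on C6 and the trifluoromethyl group on C8. C5 and C2 bear only their oxygens and their ring neighbours.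

Right side: two molecules, `C[Si](C)(C)[C:6]([C:8](C(F)(F)F)=[O:3])=[C:2]=O` and `[C-:5]#[O+:4]`, the second being carbon monoxide.

The step drawn here, read from left to right, is a loss of carbon monoxide from a furan-2,3-dione to an alpha-oxoketene.

Now the step atom by atom. Cutting O3-C5 and C5-C2 takes C5 and O4 out of the ring as one unit, and the ring opens to the chain O3, C8, C6, C2. In the departing unit, C5-O4 rises to the triple bond of carbon monoxide. At the other cut ends, O3 keeps only C8, and O3-C8 rises to a double bond, which makes C8 a ketone carbon bearing the trifluoromethyl group. C6-C8 drops to a single bond. C2 keeps C6 and its own oxygen, and C2-C6 rises to a double bond, which gives the ketene unit. C6 stays bonded to the same three neighbours throughout: the silicon of the trimethylsilyl group, C2 and C8. In the product, this one carbon therefore bears the silyl group, the ketene unit and the ketone carbon.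

How far a bond has come means the share that it has made of its change in Wiberg bond order between the path's two ends; energies are electronic, at B3LYP-D3(BJ)/def2-SVP, in the gas phase, counted from the minimum at the reactant end of the path. The barrier comes to 25.6 kcal/mol, the reaction energy to +10.4 kcal/mol. The saddle point in numbers: O3-C5 2.04 Å (bond order 0.25) and C5-C2 2.01 Å (bond order 0.41). The 158 steps of its class, computed alike, have a median of 69% for how far the two breaking bonds have come at the saddle point, and eight of ten lie between 65% and 74%; here it is 64% on the mean: this step lies at the lower edge of that span, within a point of its end. Of these steps the half with a reaction energy of +18.8 kcal/mol or under has its saddle points at a median of 67%, the other half at 72%: in this class the bonds have come less far at the saddle points of the less uphill steps; this step is of the less uphill half. Three classes, computed alike and ordered by their median reaction energies, each with that median and, behind it, the median of how far the bonds have come at its saddle points: 1,461 steps of the kind a 1,3-dipolar cycloaddition of a nitrile oxide to an alkene: -34.6 kcal/mol, 26%; 415 steps of the kind a 1,3-dipolar cycloaddition of a nitrone to an alkene: -20.9 kcal/mol, 39%; this step's own class, 158 steps: +18.8 kcal/mol, 69%. Of every 100 steps of this step's class 78 have the bond in O3-C5's place further along at the saddle point, 0 the one in C5-C2's place, and in 22 the two are level or no call can be made; in this step O3-C5 is the further along. Within 5 points of the median of this step's class: there lie eight of ten or more of its steps, and so much a next step of the class has to allow for; less far the less uphill that next step is. At the more reliable ωB97M-V/def2-TZVP the median reaction energy for the 1,3-dipolar cycloaddition of a nitrile oxide to an alkene would be about -45 kcal/mol in place of -34.6 kcal/mol.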